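What happens to the barrier of the step `[H]/N=[C:1]1\[O:9][CH2:8][C@@H:5]1O>>O[CH:5]=[CH2:8].N=[C:1]=[O:9]` between two kinds of calculation on the same geometries, and what does that allow for on a next step of its class? The reactant `[H]/N=[C:1]1\[O:9][CH2:8][C@@H:5]1O` holds a four-membered ring of C1, O9, C8 and C5: C1 carries an exocyclic imine group whose nitrogen bears one hydrogen, C5 carries a hydroxyl group and one hydrogen, and C8 is a methylene group. A class here gathers steps in which the same bonds change; in this step a carbon-carbon bond breaks, a carbon-oxygen bond breaks, a carbon-carbon single bond becomes a double bond and a carbon-oxygen single bond becomes a double bond; its fellow members are steps that start from one molecule, from two public data sets, recomputed here. Membership goes by the changing bonds and by which of them share an atom, not by what else the molecule bears; the largest member has 9 non-hydrogen atoms. All four bonds of the ring change. C5-C1 breaks, which parts the carbon bearing the hydroxyl group from the carbon bearing the imine group. C8-O9 breaks on the opposite side of the ring, which parts the methylene carbon from the ring oxygen. The two remaining ring bonds, C5-C8 and O9-C1, each rise to a double bond. At the saddle point the reacting atoms form a ring of four atoms. The new carbon-carbon double bond stands in ethenol, where C5 bears the hydroxyl group and one hydrogen and C8 bears two hydrogens. The new carbon-oxygen double bond stands in isocyanic acid, where C1 lies between the imine nitrogen and O9, doubly bonded to each. Electronic energies in the gas phase, barriers from the minimum at the reactant end of the path; both levels on geometries from B3LYP-D3(BJ)/def2-SVP. This step's barrier reads 46.6 kcal/mol at B3LYP-D3(BJ)/def2-SVP and 50.2 kcal/mol at ωB97M-V/def2-TZVP, a move by +3.6 kcal/mol. That move has a median of +3.8 kcal/mol in its class (99 steps computed alike) and runs from +1.7 kcal/mol to +5.4 kcal/mol in eight of ten: this step lies inside that span. Take the barrier at B3LYP-D3(BJ)/def2-SVP of a next step computed alike and add the median of its class; the barrier at ωB97M-V/def2-TZVP should lie within 2.1 kcal/mol of that: it held in eight of ten or more of these steps. With nothing added this step's barriers at B3LYP-D3(BJ)/def2-SVP and at ωB97M-V/def2-TZVP lie 3.6 kcal/mol apart; the sum with the median, 50.4 kcal/mol, is 0.2 kcal/mol off, within the allowance. This step is itself among the 99 steps counted.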